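What number is "the barrier" of the step below, when one saddle point can be quoted in several kinds of energy?

In `[CH:4]#[N+:2][S-:1]`, C4 carries one hydrogen and is triple-bonded to N2. N2 bears a formal positive charge and is joined to S1, which bears a formal negative charge. In `C[C:3](c1cccs1)=[O:9]`, the carbonyl carbon C3 bears a methyl group and a thiophene ring, attached through the ring carbon next to sulfur, and is double-bonded to O9.

The step as drawn is `[CH:4]#[N+:2][S-:1].C[C:3](c1cccs1)=[O:9]>>C[C@:3]1(c2cccs2)[CH:4]=[N:2][S:1][O:9]1`.

Two bonds form, C4-C3 and S1-O9, and C3-O9 drops to a single bond. C4-N2 is drawn triple on the left and double on the right. The product `C[C@]1(c2cccs2)C=NSO1` holds a five-membered ring.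

As drawn, from left to right, this step is a 1,3-dipolar cycloaddition of a nitrile sulfide to a carbonyl group. This way round is one of two ways in which these two partners could add; calculation alone does not settle which way such partners take in an experiment.

How high does the saddle point stand above the separated molecules? How far does that figure move from one kind of energy to the next? And where does the step end?

The setting, unless another is named: electronic energy, ωB97M-V/def2-TZVP//B3LYP-D3(BJ)/def2-SVP, the gas phase, with a barrier measured from the separated molecules.

The calculation gives the step a barrier of 21.5 kcal/mol in electronic energy above the separated molecules at ωB97M-V/def2-TZVP//B3LYP-D3(BJ)/def2-SVP in the gas phase.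

The zero-point term comes in next, and the step then has a barrier of 22.8 kcal/mol in electronic energy with zero-point energy above the separated molecules at ωB97M-V/def2-TZVP//B3LYP-D3(BJ)/def2-SVP in the gas phase. As a shift, at B3LYP-D3(BJ)/def2-SVP in the gas phase, electronic energy with zero-point energy in place of electronic energy raises the barrier, counted from the separated molecules, by 1.3 kcal/mol.

The enthalpy of activation is the difference in enthalpy between the transition state and the separated molecules, with zero-point energy, thermal energy and the pressure-volume term all included.

For this kind of energy the step has a barrier of 21.8 kcal/mol in enthalpy above the separated molecules at ωB97M-V/def2-TZVP//B3LYP-D3(BJ)/def2-SVP in the gas phase. Counted as a shift, at B3LYP-D3(BJ)/def2-SVP in the gas phase, enthalpy in place of electronic energy moves the barrier, counted from the separated molecules, by 0.3 kcal/mol: the two values count as about the same.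

Free energy comes next, with harmonic vibrations, and the step then has a barrier of 34.2 kcal/mol in free energy (harmonic, 1 atm) above the separated molecules at ωB97M-V/def2-TZVP//B3LYP-D3(BJ)/def2-SVP in the gas phase. At B3LYP-D3(BJ)/def2-SVP in the gas phase, free energy (harmonic, 1 atm) in place of electronic energy raises the barrier, counted from the separated molecules, by 12.7 kcal/mol.

Treating the low modes after Grimme gives a barrier of 34.8 kcal/mol in free energy (low modes after Grimme, 1 atm) above the separated molecules at ωB97M-V/def2-TZVP//B3LYP-D3(BJ)/def2-SVP in the gas phase. At B3LYP-D3(BJ)/def2-SVP in the gas phase, free energy (low modes after Grimme, 1 atm) in place of electronic energy raises the barrier, counted from the separated molecules, by 13.3 kcal/mol.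

The standard state is the remaining choice. With harmonic vibrations, the molar standard state gives a barrier of 32.3 kcal/mol in free energy (harmonic, 1 M) above the separated molecules at ωB97M-V/def2-TZVP//B3LYP-D3(BJ)/def2-SVP in the gas phase. At B3LYP-D3(BJ)/def2-SVP in the gas phase, free energy (harmonic, 1 M) in place of electronic energy raises the barrier, counted from the separated molecules, by 10.8 kcal/mol.

With the low modes after Grimme, the molar standard state gives a barrier of 32.9 kcal/mol in free energy (low modes after Grimme, 1 M) above the separated molecules at ωB97M-V/def2-TZVP//B3LYP-D3(BJ)/def2-SVP in the gas phase. At B3LYP-D3(BJ)/def2-SVP in the gas phase, free energy (low modes after Grimme, 1 M) in place of electronic energy raises the barrier, counted from the separated molecules, by 11.4 kcal/mol.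

Where does the step lead?

The step has a reaction energy that comes to -17.3 kcal/mol in electronic energy between the minima at the two ends of the path at ωB97M-V/def2-TZVP//B3LYP-D3(BJ)/def2-SVP in the gas phase.

The step shows a reaction energy that comes to -4.5 kcal/mol in electronic energy between the minima at the two ends of the path at B3LYP-D3(BJ)/def2-SVP in the gas phase.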